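Which bonds have to be made and broken in `C[C:3]([CH3:7])=[CH:2]/[CH:9]=[N:5]/C(F)(F)F>>C[C:3](=[CH2:7])/[CH:2]=[CH:9]\[NH:5]C(F)(F)F`, and what barrier does this step carry?

H7-N5 has to be made and H7-C7 has to be broken. As drawn, from left to right, this step is a [1,5] sigmatropic shift of hydrogen from a methyl group, cis to the imine carbon and facing the lone pair of nitrogen, to the nitrogen of a 1-azadiene, giving a dienamine.

The reactant is an open-chain azadiene: C3 is double-bonded to C2, C2 is single-bonded to C9, and C9 is double-bonded to N5. C3 carries two methyl groups, and C7 is the carbon of the one that gives up H7. C2 and C9 each bear one hydrogen. N5 bears the trifluoromethyl group, drawn trans to C2 across C9-N5. C7 and N5 are the two ends of a chain of five heavy atoms.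

In the product, N5 bears the former H7 and the trifluoromethyl group, and C7 is a methylene end. C7-C3 rises to a double bond. C2-C9 rises to a double bond, with C3 and N5 drawn cis across it. C3-C2 drops to a single bond and C9-N5 drops to a single bond.

Gas phase, electronic energies, barriers from the reactant at its lowest located minimum; the geometries come from B3LYP-D3(BJ)/def2-SVP. This step's barrier is 31.2 kcal/mol at M06-2X/def2-TZVP and 31.5 kcal/mol at ωB97M-V/def2-TZVP: it moves by +0.3 kcal/mol. The moves of 193 steps computed alike in its class have the median +0.5 kcal/mol; eight of ten moves range from +0.2 kcal/mol to +0.8 kcal/mol: this step lies inside that span. For a next step computed alike expect the barrier at ωB97M-V/def2-TZVP within 0.3 kcal/mol of its barrier at M06-2X/def2-TZVP plus the class's median: eight of ten or more of the counted steps lay inside. Before anything is added, this step's two barriers stand 0.3 kcal/mol apart; the sum with the median is 31.7 kcal/mol, 0.2 kcal/mol the distance left: within the allowance. The 193 steps counted include this step.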